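`C[N+:7]([CH-:6][C:1](F)=[CH2:4])=[CH2:5]>>C[N:7]1[CH:6]=[C:1](F)[CH2:4][CH2:5]1`

`C[N+:7]([CH-:6][C:1](C1CCC1)=[CH2:4])=[CH2:5]>>C[N:7]1[CH:6]=[C:1](C2CCC2)[CH2:4][CH2:5]1`

Taken from left to right as drawn, the one reaction is a 1,5-electrocyclisation of a C-vinyl azomethine ylide and so is the other.

One thing separates the two reactions: the fluoro member has a fluorine on C1, and the cyclobutyl member has a cyclobutyl ring joined to C1 through one of its carbons. On the left-hand side of each stands an open chain: the methylene carbon C5 is double-bonded to the positively charged N7, which also bears a methyl group; N7 is singly bonded to the negatively charged C6, C6 is singly bonded to C1, and C1 is double-bonded to the methylene carbon C4. On the right-hand side stands a neutral five-membered ring of N7, C6, C1, C4 and C5. The same bonds change in both members. C4-C5 is the new bond, and it closes the ring. N7-C5 drops to a single bond, C1-C4 drops to a single bond, and C6-C1 rises to a double bond. The formal charges on N7 and C6 are gone on the right-hand side. The changed group sits on C1 on both sides. That is an atom whose bonds change, and it is bonded to C4, one end of the new bond.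

Reaction energies are ranked with their signs, the more negative being the lower, and not ranked at 1.0 kcal/mol or less apart; the same structures, those optimised at B3LYP-D3(BJ)/def2-SVP, are used at both levels; what is compared throughout is the electronic reaction energy in the gas phase; one definition serves both members: right-hand side less left-hand side, taken between the reactant and the product, each at its lowest located minimum.

For the reaction energy at B3LYP/def2-SVP the calculation returns -31.7 kcal/mol for the fluoro member and -39.9 kcal/mol for the cyclobutyl member: a difference of 8.2 kcal/mol, and the cyclobutyl member lies lower.

The reaction energies at B3LYP-D3(BJ)/def2-SVP are -31.9 kcal/mol (the fluoro member) and -39.6 kcal/mol (the cyclobutyl member): a difference of 7.7 kcal/mol, and the cyclobutyl member lies lower.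

On paper, the cyclobutyl member's reaction forwards and the fluoro member's backwards add up to an exchange, whose energy is the cyclobutyl member's reaction energy less the fluoro member's.

Between B3LYP/def2-SVP and B3LYP-D3(BJ)/def2-SVP the shifts in reaction energy are -0.2 kcal/mol for the fluoro member, +0.3 kcal/mol for the cyclobutyl member; the difference was -8.2 kcal/mol and becomes -7.7 kcal/mol: a change of 0.5 kcal/mol.

From 78 reactions of this class 122 pairs were formed and counted: the median shift of a reaction energy is 0.6 kcal/mol in size, the median change of a difference 0.2 kcal/mol; eight in ten differences change by 0.7 kcal/mol or less; of 107 pairs with a lower member at B3LYP/def2-SVP, that member is still the lower at B3LYP-D3(BJ)/def2-SVP in 105, the other one in none, and the call is too close in 2; this pair is part of that count.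

Looking ahead to the next pair of this class, the difference at B3LYP/def2-SVP serves as the estimate at B3LYP-D3(BJ)/def2-SVP, to within 0.7 kcal/mol eight times out of ten; the lower member stays the lower in 105 of 107 pairs that can be ranked; for a single reaction energy the median shift is 0.6 kcal/mol, two times the difference's 0.2 kcal/mol or more; the accuracy of either level is not what these counts test.

For this pair the rule is off by 0.5 kcal/mol, a miss within the 0.7 kcal/mol that covers eight pairs in ten; the cyclobutyl member stays the lower member, at B3LYP/def2-SVP and at B3LYP-D3(BJ)/def2-SVP.

How often such an estimate holds was counted on some computed cases of the class; for further cases it may hold less often.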